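I start with what is drawn. One partner is ethylene, `[CH2:2]=[CH2:3]`, two methylene ends and nothing else on them. The other is `C[N:4](C)[CH:8](O)[OH:6]`. Its carbon C8 carries three heteroatoms: the nitrogen N4 with two methyl groups, the oxygen O6 that bears H6, and a second hydroxyl group. The products are `O[CH:8]=[O:6]` and `C[N:4](C)[CH2:3][CH3:2]`.

I list the bonds. C3-N4 forms. C2-H6 forms. H6-O6 breaks. N4-C8 breaks. C8-O6 rises to a double bond. C3-C2 drops to a single bond. I trace the atoms: C2, C3, N4, C8, O6, H6, and back to C2. The reacting atoms form a ring of six atoms at the transition state.

Now, what would one expect from the structures alone? The forecaster reasoned that the two oxygen substituents on C8 should ease its change into a carbonyl carbon. It reasoned that an alkene without any substituent would offer the incoming nitrogen and hydrogen no help, so the barrier should be that of a demanding step. On timing, the forecaster thought that a hydroxyl hydrogen would loosen readily. The alkene carbon was expected to need pyramidalisation before it could take up the hydrogen, so H6-O6 should change before C2-H6. The forecaster pictured the two bonds at nitrogen as trailing, so that the path would run in two stages: the hydrogen shift and the carbonyl would come in one, and the closure of nitrogen onto ethylene would come in the other. The forecaster judged that making and breaking would balance at the saddle, so the transition state should be central.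

Now I walk the path. Two conventions before any number. For energies: unless something else is named, an energy here is an electronic energy at B3LYP-D3(BJ)/def2-SVP in the gas phase, and a barrier is counted from the complex of the two partners. For bonds: by bond order is meant the Wiberg bond order in the IAO basis.

I go straight to the top and look at all four changing bonds there. In the calculation, 36% into the stretch of the path in which the bonds change, the electronic energy at B3LYP-D3(BJ)/def2-SVP in the gas phase stands at 27.1 kcal/mol above the complex of the two partners; C2-H6 is 1.49 Å long (bond order 0.36), C3-N4 is 1.84 Å long (0.56), H6-O6 is 1.15 Å long (0.50), N4-C8 is 1.55 Å long (0.82). That is the saddle itself: the transition state comes at 36% of the stretch of the path in which the bonds change. On its position, the blind forecast that the transition state would be central does not hold: judged by how far the bond changes have come, the transition state is early.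

How high is it? The path's own top is a barrier in electronic energy above the complex of the two partners at B3LYP-D3(BJ)/def2-SVP in the gas phase that comes to 27.1 kcal/mol. Single points on the same geometries yield a barrier in electronic energy above the complex of the two partners at ωB97M-V/def2-TZVP//B3LYP-D3(BJ)/def2-SVP in the gas phase that comes to 31.5 kcal/mol. As for the height, the blind forecast of 38.0 kcal/mol for the barrier in electronic energy above the complex of the two partners at B3LYP-D3(BJ)/def2-SVP in the gas phase lies 10.9 kcal/mol over the calculated value.

Next question: which bonds move with which? I take the hydrogen. The blind forecast that H6-O6 would change before C2-H6 along the path does not hold: along the path H6-O6 and C2-H6 change together. At the saddle, too, at the transition state, H6-O6 and C2-H6 are about equally far along. Then the nitrogen end of the ring, where along the path C3-N4 and C2-H6 change together. What about the bond that has to let nitrogen go? Here along the path N4-C8 lags behind C3-N4, and N4-C8 reaches half of its change at 62% of the stretch of the path in which the bonds change.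

Does that make separate stages? The blind forecast that the path would run in two stages does not hold: the path has a single stage.

I finish at the product end. The things to look at there are the separation of N4 from C8 and of H6 from O6, and the energy. The computed path closes like this: 98% into the stretch of the path in which the bonds change, the electronic energy at B3LYP-D3(BJ)/def2-SVP in the gas phase stands at 19.1 kcal/mol below the complex of the two partners; C2-H6 is 1.10 Å long (bond order 0.93), C3-N4 is 1.47 Å long (0.99), H6-O6 is 2.05 Å long (0.03), N4-C8 is 2.20 Å long (0.18).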